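`n1c[n:2][c:12]([c:4]([cH:9]1)-[c:6]1[c:5](cc(F)c[cH:8]1)[F:3])-[c:7]1[cH:11]cc([N+]([O-])=O)o1`

A pyrimidine ring stands at the centre of this molecule, and its neighbouring carbons C12 and C4 each carry another aromatic ring: C12 is bonded to C7 of a furan ring, and C4 is bonded to C6 of a benzene ring with fluorine on two of its carbons. The furan ring bears a nitro group on the carbon that flanks its oxygen on the far side from C7. The whole structure reads `n1c[n:2][c:12]([c:4]([cH:9]1)-[c:6]1[c:5](cc(F)c[cH:8]1)[F:3])-[c:7]1[cH:11]cc([N+]([O-])=O)o1`. The part that moves is the C4-C6 bond, with the pyrimidine ring at one end and the fluorinated benzene ring at the other. The motion is a turn around the bond linking two aromatic rings, through the plane. Each end of this axis lies inside a ring, and each ring presents a pair of atoms to the other. The origin of both energies and geometries is OrbMol v2 (a neural network potential). The connections around the axis can be read directly from the drawing. Of the four atoms beside the axis, C12 bears an aryl ring, C9 bears a hydrogen, C5 bears a fluorine and C8 bears a hydrogen. Going through the plane brings C12 past C8 and C9 past C5. The furan ring deserves attention here, as C12 is its point of attachment.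

The drawing leaves several matters open. How far do the two ring planes come together on the way through? Which contacts form at the two passing sites, and how tight are they? Does the angle at C4 give way? Does the furan ring stay still while the benzene ring turns? How much energy does the passage cost, and do the two minima lie level?

The geometry answers these in turn. The angle between the two ring planes reads 7° at the transition state, against about 60° in the form it leaves and about 60° in the form it reaches. At the transition state the torsion angle C12-C4-C6-C5 comes to 172°. In the form it leaves the angle C9-C4-C6 is 119°, at the saddle point 122°, in the form it reaches 122°. Where C12 passes C8, C7···H8 closes to 2.19 Å in the transition state. Where C9 passes C5, H9···F3 closes to 2.00 Å at the saddle. The group joined through C7-C12 turns as well. The potential approximates ωB97M-V in def2-TZVPD. The energies come from the same calculation as these geometries. Values are gas-phase electronic energy, measured from the starting form. The passage through the transition state carries a barrier of 13.2 kcal/mol. The path was traced from one initial conformer. The two minima can now be compared. The second minimum sits 4.9 kcal/mol above the first. The form it reaches then faces 8.3 kcal/mol for the reverse step. A second flat form, C12 beside C5, was left out.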